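`C[CH:4]=[O:5].C=C(C)[CH2:7][NH2:2]`

Two bonds have to form in this step, C4-H7 and O5-H2, and two have to break, H7-C7 and H2-N2. In `C[CH:4]=[O:5]` the carbonyl carbon C4 is double-bonded to O5; in `C=C(C)[CH2:7][NH2:2]` C7 carries H7 and is joined to N2, which carries H2. H7 passes from C7 to C4, and H2 passes from N2 to O5. C7-N2 rises to a double bond and C4-O5 drops to a single bond. The products are `[H]/[N:2]=[CH:7]/C(=C)C` and `C[CH2:4][OH:5]`. The carbon-carbon double bond of the amine is drawn on both sides of the equation and stands outside the list of changes. At the saddle point the reacting atoms C4, O5, H2, N2, C7 and H7 form a ring of six atoms.

The saddle point and the minima on both sides were optimised at B3LYP-D3(BJ)/def2-SVP in the gas phase. Every other level discussed here is a single point on those structures, and the discussion reaches no further than this one saddle point. Three questions are open. How high is the barrier at the geometry's own level? What do the two single points give for it? And how large is the shift of each against the geometry's own level?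

The level is B3LYP-D3(BJ)/def2-SVP in the gas phase and the energies are given in electronic energy, unless something else is named; a barrier is counted from the separated molecules. The calculation finds a 24.0 kcal/mol barrier in electronic energy above the separated molecules at B3LYP-D3(BJ)/def2-SVP in the gas phase. One single point yields a 30.1 kcal/mol barrier in electronic energy above the separated molecules at B3LYP/def2-SVP//B3LYP-D3(BJ)/def2-SVP in the gas phase. The other yields a 34.2 kcal/mol barrier in electronic energy above the separated molecules at ωB97M-V/def2-TZVP//B3LYP-D3(BJ)/def2-SVP in the gas phase.

The same three levels also speak to the two sides of the equation. The geometry's own level returns a reaction energy in electronic energy between the separate, relaxed molecules of the two sides at B3LYP-D3(BJ)/def2-SVP in the gas phase that comes to 4.5 kcal/mol. The first single point yields a reaction energy in electronic energy between the separate, relaxed molecules of the two sides at B3LYP/def2-SVP//B3LYP-D3(BJ)/def2-SVP in the gas phase that comes to 4.2 kcal/mol. The second single point yields a reaction energy in electronic energy between the separate, relaxed molecules of the two sides at ωB97M-V/def2-TZVP//B3LYP-D3(BJ)/def2-SVP in the gas phase that comes to 4.2 kcal/mol.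

What remains is the shift of each single point against the geometry's own level. In electronic energy in the gas phase, the change from B3LYP-D3(BJ)/def2-SVP to B3LYP/def2-SVP//B3LYP-D3(BJ)/def2-SVP raises the barrier, counted from the separated molecules, by 6.0 kcal/mol. For the second single point, in electronic energy in the gas phase, the change from B3LYP-D3(BJ)/def2-SVP to ωB97M-V/def2-TZVP//B3LYP-D3(BJ)/def2-SVP raises the barrier, counted from the separated molecules, by 10.2 kcal/mol.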